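A: How high is the barrier for these amides?

B: Turn to the drawings first. Here is `c1cc(ccc1)-n1c(=O)[c:4]([NH:3][C:1](=[O:2])/C(=C2\SC=C(N2c2ccccc2)c2ccc(cc2)Cl)C#N)c(n1C)C`, molecule A, and here is `[NH:8]([C:10]([c:9]1ccc(cc1)OC)=[O:7])[c:11]1cc(cnc1)-c1scc(-c2cccnc2)c1`, molecule B.

A: What moves in them?

B: The step, each time, is a turn about the carbon-nitrogen bond of an N-aryl amide.

A: Where do the numbers come from?

B: Both energies and geometries were produced by OrbMol v2 (a neural network potential).

A: What do the drawings share at the moving part?

B: Each axis joins a carbonyl carbon to a nitrogen carrying hydrogen, and that nitrogen also holds a ring carbon. In molecule A the carbonyl is C1 with O2, the nitrogen is N3 with H3, and the ring carbon is C4. In molecule B the same roles go to C10 with O7, N8 with H8, and C11.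

A: And what differs there?

B: C1 carries an alkene carbon bearing a cyano group, and that alkene leads into a ring of sulfur and nitrogen with phenyl and chlorophenyl groups. C4 sits in a pyrazolone ring, between a methyl-bearing carbon and the ring carbonyl. C10 instead carries C9 of a benzene ring with a methoxy group opposite, and C11 belongs to a pyridine ring that bears a thiophene ring and, beyond it, a second pyridine ring.

A: How far does the difference reach?

B: These molecules differ in more than the groups next to the axis.

A: Walk me through molecule A.

B: The side of O2 of molecule A is held by H3 in the starting form and by C4 in the final form. C1-N3 of molecule A goes from 1.38 Å in the starting form to 1.45 Å at the top of the barrier and to 1.37 Å in the final form. C4-N3 of molecule A turns as well on the way.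

A: And the energy?

B: Gas-phase electronic energy is meant, measured from the first minimum. The rotation climbs a barrier of 18.2 kcal/mol for molecule A. One starting conformer of each molecule was followed. The second minimum of molecule A sits 1.1 kcal/mol above the first.

A: What was the model fitted to?

B: The potential imitates ωB97M-V in def2-TZVPD.

A: Now molecule B.

B: The side of O7 of molecule B is held by C11 in the starting form and by H8 in the final form. In the starting form C10-N8 of molecule B is 1.37 Å, at the top of the barrier 1.45 Å, in the final form 1.38 Å. The group joined through C9-C10 of molecule B turns as well, and the group joined through N8-C11 of molecule B turns as well. This rotation climbs a barrier of 13.0 kcal/mol for molecule B. The step of molecule B ends 2.0 kcal/mol above its start.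

A: How far did the search go?

B: A single saddle point was located for each molecule, and others may exist.

A: Which of the two has the lower barrier, and by how much?

B: Molecule B passes over a barrier 5.2 kcal/mol lower than that of molecule A.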